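The forecaster had the drawings, the list of bonds that change, the method and the medium, and it had not one number from the calculation. This is the drawing it worked from: `CCC[NH2+:1][BH3-:7].C[C@H](C(F)F)[CH:8]=[O:3]>>CCC[NH:1][BH2:7].C[C@H](C(F)F)[CH2:8][OH:3]`. The step drawn here, read from left to right, is a transfer of two hydrogens from an amine borane to a carbonyl group. Partner A is `[BH3-:7][NH2+:1]CCC`, which bears N1, H1, B7 and H7, and partner B is `C[C@@H]([CH:8]=[O:3])C(F)F`, which bears O3 and C8.

Reading the drawing plainly, N1 carries the propyl group, H1 and B7, and B7 carries H7. C8 is the aldehyde carbon, double-bonded to O3, and the carbon next to it bears a methyl group and a difluoromethyl group. Two bonds form, H1-O3 and H7-C8, and two break, H1-N1 and B7-H7. C8-O3 drops to a single bond.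

The forecaster reasoned that H7 on boron would be hydridic and that H1 on nitrogen would be acidic. It reasoned that the aldehyde would answer with an electrophilic carbon and a basic oxygen. The two transfers should then reinforce each other. The forecaster expected the difluoromethyl group to make C8 more electrophilic and to ease hydride delivery. It expected the effects of the propyl group on N1 to cancel, near enough. It also expected a cost for organising the two partners out of their complex. The forecaster guessed a barrier from these considerations.

For the geometry, the forecaster assumed that hydride transfer to carbon would be the more advanced event and that the proton would go over to oxygen as O3 took on negative charge. It expected H7-C8 to be partly formed at the transition state, and it expected H1-N1 to be stretched with the proton still on nitrogen. The forecaster guessed a length for each of these two bonds. The forecaster concluded that the transition state would be early, since the hydride should be partway over and the proton transfer should have barely begun.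

So how high is the climb? Unless something else is named, barriers are counted from the complex of the two partners and given in free energy (harmonic, 1 atm), in the gas phase, at ωB97M-V/def2-TZVP//B3LYP-D3(BJ)/def2-SVP. Keeping the structures of the saddle point and of the minima on both sides as B3LYP-D3(BJ)/def2-SVP gave them, the barrier in free energy (harmonic, 1 atm) above the complex of the two partners in the gas phase is 9.5 kcal/mol at B3LYP-D3(BJ)/def2-SVP, 10.6 kcal/mol at B3LYP-D3(BJ)/def2-TZVP, 11.6 kcal/mol at ωB97X-D/6-311+G(d,p), 10.7 kcal/mol at ωB97X-D/def2-SVP and 13.0 kcal/mol at ωB97M-V/def2-TZVP. The blind forecast of 21.0 kcal/mol for the barrier in free energy (harmonic, 1 atm) above the complex of the two partners at ωB97M-V/def2-TZVP//B3LYP-D3(BJ)/def2-SVP in the gas phase proved 8.0 kcal/mol too high.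

The whole step comes with a -17.7 kcal/mol reaction energy in free energy (harmonic, 1 atm) between the minima at the two ends of the path at ωB97M-V/def2-TZVP//B3LYP-D3(BJ)/def2-SVP in the gas phase. The path runs in one stage, through a saddle point with a single imaginary frequency of 461i cm-1.

Now the geometry, beginning with the carbon. For the hydrogen arriving on C8 the calculation has an H7-C8 distance of 1.10 Å at the product end of the path and an H7-C8 distance of 1.34 Å at the transition state. The forecast of 1.45 Å for H7-C8 proved 0.11 Å too long.

On the nitrogen side, for the hydrogen leaving N1, the computed structures have an H1-N1 distance of 1.03 Å at the reactant end of the path and an H1-N1 distance of 1.12 Å at the transition state. The forecast of 1.15 Å for H1-N1 proved 0.03 Å too long, which counts as a hit.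

The two remaining bonds of the set stand at an H1-O3 distance of 1.41 Å and a B7-H7 distance of 1.39 Å.

The charges are IAO charges and the bond orders are of Wiberg's kind, in the IAO basis, at B3LYP-D3(BJ)/def2-SVP. Which atoms carry the change? O3 starts with -0.41 e on O3 at the reactant end of the path and then has -0.57 e on O3 at the transition state. B7 starts with -0.34 e on B7 at the reactant end of the path and then has -0.14 e on B7 at the transition state. Between the two molecules, partner A has given up 0.33 e of charge at the transition state, and partner B has taken up 0.33 e of charge at the transition state.

Bending both molecules into the shape of the saddle point has its price. The electronic distortion energy of partner A at B3LYP-D3(BJ)/def2-SVP in the gas phase, 19.0 kcal/mol, is larger than that of partner B, 16.6 kcal/mol. Next to that price stands an electronic interaction energy of -40.2 kcal/mol between the two distorted partners at the transition state at B3LYP-D3(BJ)/def2-SVP in the gas phase.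

How far has each bond come at the top? The bond order of H7-C8 at the transition state, 0.46, is larger than that of H1-O3, 0.26, and the bond order of B7-H7 at the transition state, 0.47, is smaller than that of H1-N1, 0.63. The two heavy-atom bonds of the ring of atoms show C8-O3 with a bond order of 1.36 at the transition state and B7-N1 with a bond order of 0.91. On the carbon and boron side, H7-C8 has made 48% of its change in bond order, and B7-H7 has made 51% of its change in bond order. On the oxygen and nitrogen side, H1-O3 has made 30% of its change in bond order, and H1-N1 has made 29% of its change in bond order. The four forming and breaking bonds have made 39% of their change in bond order on average. The blind forecast that the transition state would be early holds: the saddle point is early.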